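`CC(C)[C:8]#[N+:9][N-:4][C:2](c1ccccc1)=[O:7]`

In the structures as drawn, an isopropyl group stands on C8 and a phenyl group on C2, and both groups stay on those atoms across the reaction: `CC(C)[C:8]#[N+:9][N-:4][C:2](c1ccccc1)=[O:7]>>CC(C)[c:8]1[n:9][n:4][c:2](-c2ccccc2)[o:7]1`. As drawn, from left to right, this step is a ring closure of an N-acyl nitrile imine to a 1,3,4-oxadiazole.

The reactant carries its formal charges on two neighbouring nitrogen atoms: N9 is positive and N4 negative. C8 is bonded to the isopropyl group and, by a triple bond, to N9. N4 is joined to N9 on one side and to C2 on the other, the latter by a single bond. C2 bears the phenyl group and a double bond to O7, and this benzoyl unit is the acyl group on N4. O7 is terminal, bonded to C2 alone. Read along the labels, the atoms C8, N9, N4, C2 and O7 make an open chain with a carbon at one end and an oxygen at the other, and these two ends are the atoms that become joined.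

One new bond forms, C8-O7, and no bond breaks. The remaining changes are changes of bond order. C2-O7 drops to a single bond. N4-C2 rises to a double bond. C8-N9 gives up its triple bond and stands as a double bond in the drawn ring. No hydrogen atom moves, and reactant and product are isomers. The product has a five-membered ring closed by the new bond, with O7 now bridging C2 and C8, and it carries no formal charge.

Geometries from B3LYP-D3(BJ)/def2-SVP; on them electronic energies in the gas phase, barriers from the reactant at its lowest located minimum. 6.1 kcal/mol at B3LYP-D3(BJ)/def2-SVP, 4.6 kcal/mol at ωB97M-V/def2-TZVP: this step's barrier moves by -1.5 kcal/mol between the two. For that change the class's median is -1.4 kcal/mol over 49 steps computed alike; eight of ten lie between -2.2 kcal/mol and -1.3 kcal/mol; this step lies inside that span. What to allow for on a next step of this class computed alike: 0.8 kcal/mol around the barrier at B3LYP-D3(BJ)/def2-SVP with the class's median added, as in eight of ten or more of these steps. This step's own sum, 4.7 kcal/mol, misses its barrier at ωB97M-V/def2-TZVP by 0.1 kcal/mol: within the allowance; without the median added the miss is 1.5 kcal/mol; this step is one of the 49 steps counted.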